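Start with what you can read off the drawing. The ring in `C[Si](C)(C)C[C:8]1=[C:4](C(F)(F)F)[CH2:9][C:7](=[O:3])[CH2:2]1` has five atoms. The carbonyl carbon C7 sits between the methylene carbons C2 and C9. C4 and C8 share the ring double bond, with the trifluoromethyl group on C4 and the trimethylsilylmethyl group on C8. Neither group stands on C7, C2 or C9.

Now look at the whole step: `C[Si](C)(C)C[C:8]1=[C:4](C(F)(F)F)[CH2:9][C:7](=[O:3])[CH2:2]1>>C[Si](C)(C)C[C:8]([C:4](C(F)(F)F)=[CH2:9])=[CH2:2].[C-:7]#[O+:3]`. The step drawn here, read from left to right, is a cheletropic loss of carbon monoxide from a cyclic ketone to a diene.

What has to change? C2-C7 and C9-C7 break, and C7 leaves with O3. C8-C2 and C9-C4 each rise to a double bond, and C4-C8 drops to a single bond.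

How high should the climb be? The forecaster reasoned that the carbon monoxide unit would have to squeeze out along a bent path. It expected two strong single bonds to stretch at once and the new conjugation to build up only late. The forecaster thought the effects of the two ring substituents would roughly offset. It judged that breaking two single bonds would cost more than one new pi bond and the triple bond of carbon monoxide pay back. The forecaster concluded that the fragmentation should still end uphill.

So what energy are we talking about? Energies are given in electronic energy at ωB97M-V/def2-TZVP//B3LYP-D3(BJ)/def2-SVP in the gas phase, unless something else is named, and a barrier is counted from the reactant at its lowest located minimum. Counted that way, the step has a barrier in electronic energy above the reactant at its lowest located minimum at ωB97M-V/def2-TZVP//B3LYP-D3(BJ)/def2-SVP in the gas phase that comes to 58.1 kcal/mol. The blind forecast of 52.0 kcal/mol for the barrier in electronic energy above the reactant at its lowest located minimum at ωB97M-V/def2-TZVP//B3LYP-D3(BJ)/def2-SVP in the gas phase lies 6.1 kcal/mol under the calculated value.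

Where does your count begin? From a second starting point, the calculation gives a barrier in electronic energy above the minimum at the reactant end of the path at ωB97M-V/def2-TZVP//B3LYP-D3(BJ)/def2-SVP in the gas phase that comes to 58.1 kcal/mol.

Now keep the geometries and change the level. With the saddle point and the minima on both sides kept as optimised at B3LYP-D3(BJ)/def2-SVP, the barrier in electronic energy above the reactant at its lowest located minimum in the gas phase comes to 56.4 kcal/mol at B3LYP-D3(BJ)/def2-SVP, 52.8 kcal/mol at B3LYP-D3(BJ)/def2-TZVP, 63.7 kcal/mol at PBE0-D3(BJ)/def2-SVP, 61.7 kcal/mol at ωB97X-D/6-311+G(d,p) and 58.1 kcal/mol at ωB97M-V/def2-TZVP.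

What does each change do against the geometry's own level? In electronic energy in the gas phase, the change from B3LYP-D3(BJ)/def2-SVP to B3LYP-D3(BJ)/def2-TZVP//B3LYP-D3(BJ)/def2-SVP lowers the barrier, counted from the reactant at its lowest located minimum, by 3.6 kcal/mol. Next, in electronic energy in the gas phase, the change from B3LYP-D3(BJ)/def2-SVP to PBE0-D3(BJ)/def2-SVP//B3LYP-D3(BJ)/def2-SVP raises the barrier, counted from the reactant at its lowest located minimum, by 7.3 kcal/mol. In the same way, in electronic energy in the gas phase, the change from B3LYP-D3(BJ)/def2-SVP to ωB97X-D/6-311+G(d,p)//B3LYP-D3(BJ)/def2-SVP raises the barrier, counted from the reactant at its lowest located minimum, by 5.2 kcal/mol.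

Where does the step lead? The path ends with a reaction energy of 27.4 kcal/mol in electronic energy between the minima at the two ends of the path at ωB97M-V/def2-TZVP//B3LYP-D3(BJ)/def2-SVP in the gas phase. The same path shows a reaction energy of 32.5 kcal/mol in electronic energy between the minima at the two ends of the path at B3LYP-D3(BJ)/def2-SVP in the gas phase. The two sides show a reaction energy of 29.5 kcal/mol in electronic energy between the separate, relaxed molecules of the two sides at ωB97M-V/def2-TZVP//B3LYP-D3(BJ)/def2-SVP in the gas phase. The blind forecast of 20.0 kcal/mol for the reaction energy in electronic energy between the separate, relaxed molecules of the two sides at ωB97M-V/def2-TZVP//B3LYP-D3(BJ)/def2-SVP in the gas phase lies 9.5 kcal/mol under the calculated value.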